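A: Here is the structure: `C[O:5][c:8]1ccc[cH:1][c:2]1-[n:7]1[n:3]nc(-c2nc(-c3cccs3)no2)[c:4]1[NH2:6]`. Start at the far end, at the thiophene ring.

B: That ring hangs on an oxadiazole ring, and the oxadiazole hangs on a triazole ring. From the triazole atom N7 we step across to C2 of a benzene ring, and the walk ends there.

A: Behind coordinates and energies stands the neural network potential OrbMol v2.

B: The moving part is the bond N7-C2, the single link between the triazole ring and the benzene ring.

A: What happens here is a biaryl-type turn through the plane.

B: What sits beside that bond? Next to the axis, C4 bears an amino group, N3 is bare, C8 bears a methoxy group and C1 bears a hydrogen.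

A: Which edge of the triazole ring goes past which edge of the benzene ring, and how far does the benzene ring swing on its way?

B: At the saddle point C4 faces C1 and N3 faces C8. The twist about N7-C2 goes from about 50° in the form it leaves to 7° at the saddle and to about 70° in the form it reaches. At the saddle point the torsion angle C4-N7-C2-C8 comes to 172°.

A: Which atoms meet along those edges during the crossing?

B: On the edge where C4 faces C1, the closest contact at the saddle point is H6···H1 at 1.84 Å. At the transition state, where N3 meets C8, N3···O5 is down to 2.56 Å.

A: Does the axis itself stretch, and does the angle at C2 open?

B: N7-C2 moves from 1.42 Å in the form it leaves to 1.43 Å at the saddle and to 1.42 Å in the form it reaches. At the saddle point the angle N7-C2-C1 comes to 120°; it is 119° in the form it leaves and 120° in the form it reaches.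

A: And where does the amino hydrogen H6 travel relative to the methoxy oxygen O5?

B: The distance H6···O5 is 5.4 Å in the transition structure, against 2.1 Å in the form it leaves and 3.2 Å in the form it reaches.

A: The potential imitates ωB97M-V/def2-TZVPD.

B: How high is the crossing, then?

A: Values are gas-phase electronic energy, measured from the first minimum.

B: The benzene ring climbs a barrier of 13.6 kcal/mol.

A: The path was followed from one initial conformer.

B: The form it reaches holds a return barrier of 12.3 kcal/mol. Counted from the start, the final form is 1.3 kcal/mol higher.

A: Only this passage was computed, not the one that brings C4 past C8.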